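`FC(F)(F)[C:2]#[N+:1][O-:6].C/[CH:3]=[N:4]/c1ccc(F)cc1`

Two bonds have to be made, C2-N4 and O6-C3, and you can find all four of their atoms in this reaction: `FC(F)(F)[C:2]#[N+:1][O-:6].C/[CH:3]=[N:4]/c1ccc(F)cc1>>C[C@H:3]1[O:6][N:1]=[C:2](C(F)(F)F)[N:4]1c1ccc(F)cc1`. As drawn, from left to right, this step is a 1,3-dipolar cycloaddition of a nitrile oxide to an imine.

What are you looking at on the left? Take the nitrile oxide, `[O-:6][N+:1]#[C:2]C(F)(F)F`. Its three reacting atoms stand in a row: C2, N1 and O6. C2 carries a trifluoromethyl group and is joined to N1 by a triple bond. N1 bears a formal positive charge, O6 bears a formal negative charge, and a single bond links the two. Now take the imine, `C/[CH:3]=[N:4]/c1ccc(F)cc1`. C3 carries a methyl group and one hydrogen and is joined to N4 by a double bond. N4 carries an aromatic ring, with a fluorine on the ring carbon opposite the one bonded to N4.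

Which atom of one molecule bonds to which atom of the other? C2 bonds to N4, and O6 bonds to C3. And what has to be broken? Every pair of atoms bonded on the left is still bonded on the right, and what changes is the order of the bonds. C2-N1 drops to a double bond, and N4-C3 drops to a single bond. O6-N1 is drawn as a single bond on both sides of the arrow.

What is new on the right? A five-membered ring, closed by C2-N4 and O6-C3, runs through C3, O6, N1, C2 and N4. Both formal charges are gone. C2 now bears its trifluoromethyl group, N4 and a double bond to N1. N4 bears its aromatic ring, C2 and C3. C3 bears its methyl group, its hydrogen, O6 and N4, and the product is drawn with one configuration at that carbon.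

Counted from the separated molecules; in this class two molecules meet at the saddle point; all at B3LYP-D3(BJ)/def2-SVP, geometries and harmonic frequencies too, as ideal gases at 298.15 K and 1 atm each. Added here are the changes in zero-point energy and thermal enthalpy and the entropy term, which is minus the temperature times the change in entropy. In electronic energy 2.2 kcal/mol, in free energy 16.7 kcal/mol: this reaction's correction comes to +14.5 kcal/mol. The entropy term alone comes to +14.3 kcal/mol: at the saddle point two molecules move as one unit, and free motion has turned into vibration. In the 57 reactions counted for this class the median correction is +13.4 kcal/mol, four in five from +11.7 kcal/mol to +14.5 kcal/mol; here it lies at the upper end of that range. A margin of 1.7 kcal/mol around the electronic barrier plus 13.4 kcal/mol took in at least four in five of these reactions: keep it for a further reaction. 2.2 kcal/mol plus 13.4 kcal/mol makes 15.6 kcal/mol; computed: 16.7 kcal/mol; the gap, 1.1 kcal/mol, lies inside the margin.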